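Which bonds have to be made and broken in `Cl/[CH:7]=[CH:8]/[CH:3]=[CH2:9].NC(=O)[CH:5]=[CH2:6]>>NC(=O)[C@H:5]1[C@@H:7](Cl)[CH:8]=[CH:3][CH2:9][CH2:6]1`?

The step drawn here, read from left to right, is a Diels-Alder reaction. Two bonds have to be made: C9-C6 forms, and C7-C5 forms. No bond breaks outright in this step; every other change is a change of bond order between atoms that stay joined.

Look at the two molecules in turn. `[CH2:9]=[CH:3]/[CH:8]=[CH:7]/Cl` is a chain of four carbons, read in the order C7, C8, C3, C9. Its two double bonds are C7-C8 and C3-C9, and the single bond C3-C8 joins them. C7 carries the chlorine and one hydrogen, C8 and C3 carry one hydrogen each, and C9 is a methylene end. `[CH2:6]=[CH:5]C(N)=O` is acrylamide, with its one carbon-carbon double bond between C5 and C6. C5 carries the amide group and one hydrogen, and C6 is a methylene end.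

The new bonds pair the atoms end to end: methylene end C9 meets methylene end C6, and C7, with its chlorine, meets C5, with its amide group. In the chain, C9-C3 drops to a single bond and C8-C7 drops to a single bond, while C3-C8 rises to a double bond. In the second molecule, C6-C5 drops to a single bond. At the saddle point, which is endo and has the amide carbonyl group s-cis to the C5-C6 double bond, the reacting atoms form a ring of six atoms.

The product `NC(=O)[C@@H:5]1[CH2:6][CH2:9][CH:3]=[CH:8][C@@H:7]1Cl` has a new six-membered carbon ring, and its one double bond is C3-C8. C7 now bears the chlorine and C5 the amide group, on neighbouring ring atoms, and both are stereocentres.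

Electronic energies in the gas phase, barriers from the separated molecules; both levels on geometries from B3LYP-D3(BJ)/def2-SVP.

The barrier of this step: 15.0 kcal/mol at M06-2X/def2-TZVP; 16.2 kcal/mol at ωB97M-V/def2-TZVP; the move, +1.2 kcal/mol.

Over 3,831 steps of the class, computed alike, that change has a median of +0.7 kcal/mol; its middle eight tenths run from -0.2 kcal/mol to +1.2 kcal/mol: this step lies at the upper edge of that span.

For a next step of this class computed alike: add the class's median to the barrier at M06-2X/def2-TZVP and allow for 0.9 kcal/mol: so near the sum came to the barrier at ωB97M-V/def2-TZVP in eight of ten or more of these steps.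

For this step the sum is 15.7 kcal/mol and the barrier at ωB97M-V/def2-TZVP 16.2 kcal/mol: 0.5 kcal/mol apart, within the allowance.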